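The forecaster saw only the structures, the bonds that change, the level, the medium and what was asked. It saw no number of the calculation: no energy, no length and no bond order. The reaction as drawn is `CC(=O)[C:5]#[N+:3][N-:4]C.C1CC1[C:9]#[CH:8]>>CC(=O)[c:5]1[n:3][n:4](C)[cH:8][c:9]1C1CC1`.

The step drawn here, read from left to right, is a 1,3-dipolar cycloaddition of a nitrile imine to an alkyne.

Partner A is `C[N-:4][N+:3]#[C:5]C(C)=O`, which bears N3, N4 and C5, and partner B is `[CH:8]#[C:9]C1CC1`, which bears C8 and C9.

In partner A the acetyl group sits on C5 and a methyl group sits on N4, with N3 between them. N3 carries the formal positive charge and N4 the formal negative charge. In partner B the cyclopropyl ring sits on C9, and C8 is the terminal carbon with its hydrogen. The drawing has a triple bond between C5 and N3 and another between C9 and C8. Two bonds form, C5-C9 and N4-C8. The product holds a ring of five atoms.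

The forecaster reasoned that closing this ring should make the step strongly exothermic, and it concluded that the transition state should sit early. The forecaster thought that the acetyl group would lower the empty orbital of the dipole and concentrate it on C5. It reasoned that the cyclopropyl group would raise the occupied orbital of the alkyne and place the larger coefficient on C8. The forecaster judged that pairing C5 with the substituted C9 would be a poorer electronic match than the alternative, and it expected a somewhat higher barrier for that pairing. It also reasoned that a reactive dipole and the open alkyne end at C8 should hold that barrier down. The forecaster expected C5-C9 to be the shorter forming bond at the transition state and N4-C8 to be noticeably longer. It reasoned that the nitrogen end of the dipole would be the softer and more negatively charged terminus. Both bonds were expected to stand stretched relative to their final lengths.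

The calculation can now speak, and the frontier orbitals of the two partners come first: the gap from the HOMO of partner A to the LUMO of partner B at B3LYP-D3(BJ)/def2-SVP, 7.4 eV, is larger than the gap from the HOMO of partner B to the LUMO of partner A at B3LYP-D3(BJ)/def2-SVP, 5.3 eV.

The energies come next. Unless the sentence names something else, read every energy as enthalpy at M06-2X/def2-TZVP on geometries from B3LYP-D3(BJ)/def2-SVP in the gas phase and every barrier as measured from the separated molecules.

For the climb to the transition state, the calculation arrives at an 11.7 kcal/mol barrier at M06-2X/def2-TZVP//B3LYP-D3(BJ)/def2-SVP in the gas phase, in enthalpy, above the separated molecules. The blind forecast of 13.0 kcal/mol for the barrier in enthalpy above the separated molecules at M06-2X/def2-TZVP//B3LYP-D3(BJ)/def2-SVP in the gas phase came out 1.3 kcal/mol too high, which counts as a hit.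

The step as a whole carries a reaction energy of -105.4 kcal/mol at M06-2X/def2-TZVP//B3LYP-D3(BJ)/def2-SVP in the gas phase, in enthalpy, between the separate, relaxed molecules of the two sides.

Geometry is the next question. The saddle point has a single imaginary frequency of 327i cm-1, and the path has a single stage.

Of the two forming bonds, the optimised structure has C5-C9 at 2.34 Å at the transition state. The forecast of 2.22 Å for C5-C9 came out 0.12 Å too short, which counts as a hit.

The other forming bond appears there as N4-C8 at 2.43 Å. The forecast of 2.60 Å for N4-C8 came out 0.17 Å too long.

The finished ring has C5-C9 at 1.43 Å at the product end of the path and N4-C8 at 1.37 Å.

Distances alone leave open how much bonding is present at the saddle point, and bond orders address that question. The bond orders are of Wiberg's kind, in the IAO basis and the charges are IAO charges, at B3LYP-D3(BJ)/def2-SVP.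

The forming pair shows C5-C9 with a bond order of 0.22 at the transition state and N4-C8 with a bond order of 0.18. Within partner A the calculation has N3-N4 with a bond order of 1.53 and C5-N3 with a bond order of 1.97. Partner B contributes C9-C8 with a bond order of 2.61.

Expressed as progress, C5-C9 stands at 17% of its change in bond order, and N4-C8 stands at 14% of its change in bond order. C5-C9 and N4-C8 are about equally far along at the transition state.

The blind forecast that the transition state would be early holds: this is an early transition state.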